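The forecaster could see the two drawn structures, the list of bonds that change, and the method and medium to be used; no energy, length or bond order of the calculation was available to it. The step is `[H]/N=[C:3](\C)[C@H:6](O)[C:5](C)=[C:9]=O>>[H]/N=[C:3](\C)[C:9](=O)/[C:5](C)=[CH:6]/O`. In the reactant `[H]/N=[C:3](\C)[C@H:6](O)[C:5](C)=[C:9]=O`, the imine carbon C3 is bonded to the carbinol carbon C6, which bears the hydroxyl group and is bonded to C5. C5 carries a methyl group and is doubly bonded to the ketene carbon C9. In the product `[H]/N=[C:3](\C)[C:9](=O)/[C:5](C)=[CH:6]/O`, C3 is bonded to C9, which is now a ketone carbon. Between the two pictures C3-C6 breaks and C9-C3 forms. As drawn, C9-C5 drops to a single bond and C5-C6 rises to a double bond. The four atoms C3, C6, C5 and C9 make up the ring of the transition state.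

The forecaster reasoned that an imidoyl carbon of this acyl-like kind should shift with some ease to the ketene terminus, and that the central carbon could relay the electrons to the carbinol carbon. It reasoned that the hydroxyl group would help to loosen the breaking bond by supporting positive character at its carbon, and that the ketene oxygen would support negative character on the ketene fragment. The forecaster argued that a four-centre rearrangement would nonetheless have to stretch one carbon-carbon single bond considerably before the new one is well formed, so it expected a barrier that is neither small nor extreme. The forecaster expected the breaking bond to be clearly stretched at the saddle point, and it expected the forming bond to be the longer of the two. The forecaster judged the transition state to be central.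

Geometry comes first. At the saddle point the calculation gives lengths of 2.11 Å for C3-C6 and 1.93 Å for C9-C3 at the transition state. For the electronic description a convention is needed: by bond order is meant the Wiberg bond order in the IAO basis, by charge the IAO charge, at B3LYP-D3(BJ)/def2-SVP on the data set's geometries. The calculation then gives a bond order of 0.37 for C3-C6 at the transition state and a bond order of 0.45 for C9-C3. The two bonds of the relay show a bond order of 1.46 for C9-C5 and a bond order of 1.14 for C5-C6. On how far each of the two migrating bonds has come: C3-C6 has made 62% of its change in bond order, and C9-C3 has made 48% of its change in bond order. For the pair, on average the two forming and breaking bonds stand at 55% of their change in bond order. The charges at the ring atoms include C3 with a charge of 0.08 e, C9 with a charge of 0.36 e and C6 with a charge of 0.18 e.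

The question of height needs a convention as well: the level is B3LYP-D3/TZVP in the gas phase and the energies are given in electronic energy, unless something else is named; a barrier is counted from the reactant as the data set optimised it on its own. Bond orders and charges are ours, at B3LYP-D3(BJ)/def2-SVP on the geometries of the RGD1 data set; the energies are that set's own, at B3LYP-D3/TZVP; the set assigned the saddle point to this reaction with a trained classifier, and it reports no path followed from it at a DFT level. The data set lists this step in the opposite direction: the side told here as the reactant is the one that it lists as the product, and the barrier told here is counted from the data set's own energies of the saddle point and of that side. For the migration the calculation gives a 60.2 kcal/mol barrier in electronic energy at B3LYP-D3/TZVP in the gas phase (above the reactant as the data set optimised it on its own). The balance between the two sides is a reaction energy of -6.3 kcal/mol in electronic energy at B3LYP-D3/TZVP in the gas phase (between the molecules of the two sides, each as the data set optimised it on its own). For the way back the calculation gives a reverse barrier in electronic energy at B3LYP-D3/TZVP in the gas phase (above the product as the data set optimised it on its own) that comes to 66.5 kcal/mol.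

The verdicts can now be taken item by item. On the barrier: the blind forecast of 32.0 kcal/mol for the barrier in electronic energy at B3LYP-D3/TZVP in the gas phase (above the reactant as the data set optimised it on its own) came out 28.2 kcal/mol too low. On the breaking bond: the blind forecast of 2.05 Å for C3-C6 at the transition state came out 0.06 Å too short, which counts as a hit. On the forming bond: the forecast of 2.20 Å for C9-C3 came out 0.27 Å too long. On the position of the saddle point: the blind forecast that the transition state would be central holds: the transition state is central.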